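Notes on this step, reading the structures first. On the left stands `COc1ccc(/[CH:9]=[CH:8]/[CH2:1][O:7][C:4](=[NH:5])C(Cl)(Cl)Cl)cc1`. C9 carries the para-methoxyphenyl ring and is double-bonded to C8, C1 is the methylene group joined to O7, and C4 sits between O7 and N5 and bears the trichloromethyl group.

The step drawn here, read from left to right, is a [3,3]-sigmatropic rearrangement of an allylic imidate to an amide (the Overman type).

On the right stands `[CH2:1]=[CH:8][C@@H:9]([NH:5][C:4](=[O:7])C(Cl)(Cl)Cl)c1ccc(OC)cc1`. N5-C9 forms and O7-C1 breaks. C4-O7 and C1-C8 each rise to a double bond, while N5-C4 and C8-C9 each drop to a single bond. At the transition state the reacting atoms form a ring of six atoms, in a chair.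

What should the barrier look like? The forecaster reasoned that C9 would take on partial positive character in the transition state. The forecaster expected the para-methoxyphenyl group to stabilize that charge, and it thought the barrier would sit under that of an unsubstituted allyl imidate. The forecaster mistakenly thought that the trichloromethyl group on C4 would make the nitrogen a good nucleophile and so help further; in fact that group withdraws electrons and makes the nitrogen less nucleophilic.

And the overall energy? The forecaster judged that trading an imidate for an amide would be strongly favourable. It expected a cost from losing the conjugation between the double bond and the ring, and it thought a terminal alkene would be less stable than an internal one. The forecaster concluded that the step would still be clearly downhill.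

Conventions, now that energies are needed: the level is ωB97M-V/def2-TZVP//B3LYP-D3(BJ)/def2-SVP in the gas phase and the energies are given in electronic energy, unless something else is named; a barrier is counted from the reactant at its lowest located minimum. The climb to the saddle point comes out as a 33.2 kcal/mol barrier in electronic energy above the reactant at its lowest located minimum at ωB97M-V/def2-TZVP//B3LYP-D3(BJ)/def2-SVP in the gas phase. The blind forecast of 25.0 kcal/mol for the barrier in electronic energy above the reactant at its lowest located minimum at ωB97M-V/def2-TZVP//B3LYP-D3(BJ)/def2-SVP in the gas phase lies 8.2 kcal/mol under the calculated value.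

Going over to the product, the calculation puts the step at a reaction energy of -15.4 kcal/mol in electronic energy between the separate, relaxed molecules of the two sides at ωB97M-V/def2-TZVP//B3LYP-D3(BJ)/def2-SVP in the gas phase. The blind forecast of -14.0 kcal/mol for the reaction energy in electronic energy between the separate, relaxed molecules of the two sides at ωB97M-V/def2-TZVP//B3LYP-D3(BJ)/def2-SVP in the gas phase lies 1.4 kcal/mol over the calculated value and counts as a hit.

Back to the saddle point, now through the kinds of energy. Next comes a 31.6 kcal/mol barrier in electronic energy with zero-point energy above the reactant at its lowest located minimum at ωB97M-V/def2-TZVP//B3LYP-D3(BJ)/def2-SVP in the gas phase. The enthalpy of activation is the difference in enthalpy between the saddle point and the reactant, with zero-point and thermal energy included. Its value here is a 31.4 kcal/mol barrier in enthalpy above the reactant at its lowest located minimum at ωB97M-V/def2-TZVP//B3LYP-D3(BJ)/def2-SVP in the gas phase. The harmonic treatment then yields a 33.0 kcal/mol barrier in free energy (harmonic, 1 atm) above the reactant at its lowest located minimum at ωB97M-V/def2-TZVP//B3LYP-D3(BJ)/def2-SVP in the gas phase. Treating the low modes after Grimme yields a 32.3 kcal/mol barrier in free energy (low modes after Grimme, 1 atm) above the reactant at its lowest located minimum at ωB97M-V/def2-TZVP//B3LYP-D3(BJ)/def2-SVP in the gas phase. Switching the standard state, the harmonic entry reads as a 33.0 kcal/mol barrier in free energy (harmonic, 1 M) above the reactant at its lowest located minimum at ωB97M-V/def2-TZVP//B3LYP-D3(BJ)/def2-SVP in the gas phase. Its partner with Grimme's low modes stands at a 32.3 kcal/mol barrier in free energy (low modes after Grimme, 1 M) above the reactant at its lowest located minimum at ωB97M-V/def2-TZVP//B3LYP-D3(BJ)/def2-SVP in the gas phase.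

Now the methods, side by side. Keeping the structures of the saddle point and of the minima on both sides as B3LYP-D3(BJ)/def2-SVP gave them, the barrier in electronic energy above the reactant at its lowest located minimum in the gas phase is 27.9 kcal/mol at B3LYP-D3(BJ)/def2-SVP, 32.5 kcal/mol at PBE0-D3(BJ)/def2-SVP, 31.6 kcal/mol at ωB97X-D/6-311+G(d,p), 35.8 kcal/mol at ωB97X-D/def2-SVP and 33.2 kcal/mol at ωB97M-V/def2-TZVP. Three shifts go with that row. Set against B3LYP-D3(BJ)/def2-SVP, PBE0-D3(BJ)/def2-SVP//B3LYP-D3(BJ)/def2-SVP raises the barrier, counted from the reactant at its lowest located minimum, by 4.6 kcal/mol, both in electronic energy in the gas phase. Next, set against B3LYP-D3(BJ)/def2-SVP, ωB97X-D/6-311+G(d,p)//B3LYP-D3(BJ)/def2-SVP raises the barrier, counted from the reactant at its lowest located minimum, by 3.7 kcal/mol, both in electronic energy in the gas phase. Finally, set against B3LYP-D3(BJ)/def2-SVP, ωB97X-D/def2-SVP//B3LYP-D3(BJ)/def2-SVP raises the barrier, counted from the reactant at its lowest located minimum, by 7.9 kcal/mol, both in electronic energy in the gas phase.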